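`C/[C:1](=[CH:3]/[CH:6]=[N:5]/c1ccoc1)[O:9][SiH:7](C)C`

Take N5-Si7 and O9-Si7, the two bonds you have to watch here, one to be made and one to be broken: `C/[C:1](=[CH:3]/[CH:6]=[N:5]/c1ccoc1)[O:9][SiH:7](C)C>>C[C:1](/[CH:3]=[CH:6]\[N:5](c1ccoc1)[SiH:7](C)C)=[O:9]`. The step drawn here, read from left to right, is a 1,5-shift of a silyl group from oxygen to nitrogen. Which is which? N5-Si7 forms and O9-Si7 breaks. What do you see on the left? You have an imine that is also a silyl enol ether: C1 carries a methyl group and O9 and is double-bonded to C3, C3 has a single bond to C6, and C6 is double-bonded to N5. What does Si7 carry? It has one hydrogen and two methyl groups, with O9 as its fourth partner. And N5? Its other partner is a furan ring, joined through a ring carbon that stands one atom away from the carbon next to the ring oxygen. Now read the right side. It holds a ketone: C1-O9 rises to a double bond and C3-C1 drops to a single bond. Along the chain, C6-C3 rises to a double bond and N5-C6 drops to a single bond. The product is an enamine with three partners at N5: C6, the furan carbon and Si7. O9 has C1 as its one partner. The comparison is of electronic energies in the gas phase; each reaction energy is taken between the reactant and the product, each at its lowest located minimum; both levels are run on one set of geometries, from B3LYP-D3(BJ)/def2-SVP. For this step the calculation gives a reaction energy of 0.7 kcal/mol at B3LYP-D3(BJ)/def2-SVP and of 2.0 kcal/mol at B3LYP-D3(BJ)/def2-TZVP; that is a shift of +1.3 kcal/mol. For this class (38 counted steps), the same change of level shifts the reaction energy by +1.5 kcal/mol in the median, by +1.1 kcal/mol to +2.2 kcal/mol in eight of ten; not among those counted, this step lies inside that span. On a further step of the class, the class's rule gives that step's reaction energy at B3LYP-D3(BJ)/def2-TZVP as the one at B3LYP-D3(BJ)/def2-SVP plus 1.5 kcal/mol, allowing 0.7 kcal/mol, as far as that span reaches from the median; that margin is on the change of level alone. Worked on this step, 0.7 kcal/mol plus 1.5 kcal/mol makes 2.2 kcal/mol; at B3LYP-D3(BJ)/def2-TZVP the calculation gives 2.0 kcal/mol; the two values lie 0.2 kcal/mol apart, inside the margin; the rule aside, 1.3 kcal/mol separates the value at B3LYP-D3(BJ)/def2-SVP from the value at B3LYP-D3(BJ)/def2-TZVP.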